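Looking at the two structures on the board, the forecaster thought of a dipole adding across a triple bond in a single pericyclic step. Let us name things before we follow that thought: partner A is `C=CC[N+:1](=[CH2:2])[O-:3]`, which bears N1, C2 and O3, and partner B is `[CH:5]#[C:6]C1CC1`, which bears C5 and C6. As drawn, N1 carries an allyl group and a formal positive charge, O3 carries the negative charge, and C2 is a plain methylene end. In the other molecule C6 bears the cyclopropyl ring and C5 bears only a hydrogen. Two new bonds are needed, C2-C6 forms and O3-C5 forms, so a ring of five atoms closes in the product `C=CCN1CC(C2CC2)=CO1`.

The forecaster reasoned that the triple bond would be an unactivated reaction partner, and that the cyclopropyl group would do nothing to help it toward this dipole. From that it expected a barrier of the kind usual for such unactivated partners. The forecaster argued that two pi bonds would be traded for two sigma bonds, so that the step should release much energy. It reasoned that the transition state should therefore come early, with both new bonds still long. The forecaster thought that the carbon-carbon contact would involve the bigger orbital coefficients and should be somewhat further on. The carbon-oxygen contact was expected to trail a little and to be the longer of the two.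

Now we turn to the calculation, and we begin with geometry. At the saddle point the reacting atoms N1, C2, C6, C5 and O3 form the ring of five atoms, and the optimised structure has C2-C6 at 2.20 Å at the transition state. On this carbon-carbon distance, the forecast of 2.22 Å for C2-C6 was 0.02 Å too long, which counts as a hit. For reference, the same contact ends as C2-C6 at 1.51 Å at the product end of the path. Across the ring we find O3-C5 at 2.12 Å at the transition state. The forecast of 2.32 Å for O3-C5 was 0.20 Å too long. The guess that the carbon-oxygen contact would be the longer of the two did not hold. That bond finishes as O3-C5 at 1.36 Å at the product end of the path.

Lengths of two different kinds of bond are awkward to set side by side, so we ask how much bonding there is. A word on definitions: by bond order is meant the Wiberg bond order in the IAO basis, by charge the IAO charge, at B3LYP-D3(BJ)/def2-SVP. In those terms, the bond order of C2-C6 at the transition state, 0.33, and that of O3-C5, 0.32, are about the same. Counted against the whole change of each bond, C2-C6 has made 34% of its change in bond order at the transition state, and O3-C5 has made 29% of its change in bond order. The old bonds of the two partners are still there at this point: the computed structure shows C2-N1 with a bond order of 1.40, N1-O3 with a bond order of 1.23 and C6-C5 with a bond order of 2.47. For the pair of new bonds, the two forming bonds have made 31% of their change in bond order on average. As to where on the path the saddle point lies, the blind forecast that the transition state would be early holds: the transition state is early.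

That leaves the energies, and we need a convention for them: barriers are counted from the complex of the two partners; unless something else is named they are given in electronic energy, in the gas phase, at ωB97M-V/def2-TZVP//B3LYP-D3(BJ)/def2-SVP. What does the whole step release? Between its two ends we get a reaction energy of -45.0 kcal/mol in electronic energy between the minima at the two ends of the path at ωB97M-V/def2-TZVP//B3LYP-D3(BJ)/def2-SVP in the gas phase. For the height of the climb we look at several functionals on the same geometries: keeping the structures of the saddle point and of the minima on both sides as B3LYP-D3(BJ)/def2-SVP gave them, the barrier in electronic energy above the complex of the two partners in the gas phase is 16.1 kcal/mol at B3LYP-D3(BJ)/def2-SVP, 20.3 kcal/mol at M06-2X/def2-TZVP, 16.5 kcal/mol at PBE0-D3(BJ)/def2-TZVP, 20.1 kcal/mol at ωB97X-D/6-311+G(d,p) and 19.0 kcal/mol at ωB97M-V/def2-TZVP. With the last of these values as the reference, the blind forecast of 19.0 kcal/mol for the barrier in electronic energy above the complex of the two partners at ωB97M-V/def2-TZVP//B3LYP-D3(BJ)/def2-SVP in the gas phase was exactly right, which counts as a hit.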